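`CCOC(=O)[C:8]#[N+:3][O-:7].CC(=O)[C:6]#[CH:4]`

How high is the barrier of the step below, and how does its value depend on the kind of energy and the starting point of the count?

A ring of five atoms, C8, N3, O7, C6 and C4, holds the bond changes at the transition state of this reaction: `CCOC(=O)[C:8]#[N+:3][O-:7].CC(=O)[C:6]#[CH:4]>>CCOC(=O)[c:8]1[n:3][o:7][c:6](C(C)=O)[cH:4]1`. Two bonds form, C8-C4 and O7-C6. C8 carries the ester group, C6 carries the acetyl group, and C4 keeps its hydrogen. N3 and O7 stay bonded to each other and become part of the new ring.

The step drawn here, read from left to right, is a 1,3-dipolar cycloaddition of a nitrile oxide to an alkyne.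

Two questions stay open. Which kind of energy does a quoted barrier use, and from which zero is it counted?

Unless something else is named, barriers are counted from the separated molecules and given in electronic energy, in the gas phase, at ωB97M-V/def2-TZVP//B3LYP-D3(BJ)/def2-SVP. The bare electronic energy comes first, with a barrier of 10.0 kcal/mol at ωB97M-V/def2-TZVP//B3LYP-D3(BJ)/def2-SVP in the gas phase, in electronic energy, above the separated molecules.

Zero-point energy is the vibrational energy that a molecule keeps even in its lowest vibrational state. With this term included, the step has a barrier of 10.4 kcal/mol at ωB97M-V/def2-TZVP//B3LYP-D3(BJ)/def2-SVP in the gas phase, in electronic energy with zero-point energy, above the separated molecules. Enthalpy brings a barrier of 10.1 kcal/mol at ωB97M-V/def2-TZVP//B3LYP-D3(BJ)/def2-SVP in the gas phase, in enthalpy, above the separated molecules. The next kind is free energy, with a barrier of 22.7 kcal/mol at ωB97M-V/def2-TZVP//B3LYP-D3(BJ)/def2-SVP in the gas phase, in free energy (harmonic, 1 atm), above the separated molecules. The treatment of the low modes is the next thing to vary, and it leads to a barrier of 23.6 kcal/mol at ωB97M-V/def2-TZVP//B3LYP-D3(BJ)/def2-SVP in the gas phase, in free energy (low modes after Grimme, 1 atm), above the separated molecules. The standard state comes last, and the harmonic treatment there yields a barrier of 20.8 kcal/mol at ωB97M-V/def2-TZVP//B3LYP-D3(BJ)/def2-SVP in the gas phase, in free energy (harmonic, 1 M), above the separated molecules. With the low modes treated as before, the same standard state yields a barrier of 21.7 kcal/mol at ωB97M-V/def2-TZVP//B3LYP-D3(BJ)/def2-SVP in the gas phase, in free energy (low modes after Grimme, 1 M), above the separated molecules.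

From where else can the count begin? The two partners also form a complex at the reactant end of the path, and counting from this minimum gives a barrier of 13.8 kcal/mol at ωB97M-V/def2-TZVP//B3LYP-D3(BJ)/def2-SVP in the gas phase, in electronic energy, above the complex of the two partners. In free energy, the same zero gives a barrier of 16.2 kcal/mol at ωB97M-V/def2-TZVP//B3LYP-D3(BJ)/def2-SVP in the gas phase, in free energy (harmonic, 1 atm), above the complex of the two partners.

Now the gap between the two zeros. Counted from the complex of the two partners the barrier in electronic energy at B3LYP-D3(BJ)/def2-SVP in the gas phase is 6.1 kcal/mol higher than counted from the separated molecules. One caution: in a basis of this size each partner borrows the other's basis functions once the two are close, which lowers the complex and the transition state by a few kcal/mol against the separated molecules (basis-set superposition).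

Where does the step lead? The path has a reaction energy of -80.4 kcal/mol at B3LYP-D3(BJ)/def2-SVP in the gas phase, in electronic energy, between the minima at the two ends of the path. It also has a reaction energy of -86.0 kcal/mol at ωB97M-V/def2-TZVP//B3LYP-D3(BJ)/def2-SVP in the gas phase, in electronic energy, between the minima at the two ends of the path.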